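`[CH:2]#[N+:4][CH2-:3].CCOC[C:7]#[CH:6]`

Can you walk me along this reaction from start to finish?

Gladly. Begin with the ring of five atoms in which the bonds change: C2, N4 and C3 of one partner, C6 and C7 of the other. The reaction as drawn is `[CH:2]#[N+:4][CH2-:3].CCOC[C:7]#[CH:6]>>CCOC[C:7]1=[CH:6][CH2:3][N:4]=[CH:2]1`. As drawn, from left to right, this step is a 1,3-dipolar cycloaddition of a nitrile ylide to an alkyne.

Read the left side atom by atom. C2 carries one hydrogen and is joined to N4 by a triple bond. N4 bears the positive formal charge and is joined to C3, which bears the negative one. In the second partner, C7 and C6 share a triple bond, C6 holds one hydrogen, and C7 carries the ethoxymethyl chain.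

Now the right side. Two bonds have formed, C2-C7 and C3-C6. C2-N4 goes from triple to double as drawn, and so does C7-C6. No bond is drawn as broken. The ring runs from C7 to C6, on to C3, to N4, to C2 and back to C7, five atoms in all. N4 and C3 carry no formal charge there. Keep these labels at hand; each number refers to them.

The drawing leaves open where the transition state lies and how high the barrier is. Two conventions apply from here on. The setting, unless another is named: electronic energy, B3LYP-D3(BJ)/def2-SVP, the gas phase; a barrier is measured from the complex of the two partners. Bond orders are Wiberg bond orders in the IAO basis.

Take the atoms of C2-C7 and C3-C6: once 25% of the stretch of the path in which the bonds change lies behind, the electronic energy at B3LYP-D3(BJ)/def2-SVP in the gas phase has come to 10.6 kcal/mol above the complex of the two partners; C2-C7 measures 2.42 Å (bond order 0.19), C3-C6 measures 2.55 Å (0.19).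

Where does the transition state lie? 27% of the stretch of the path in which the bonds change lies before the transition state. Judged by how far the bond changes have come at the transition state, 19% on average (under 40% early, over 60% late), the transition state is early; the per cent of the stretch says where it lies on the way, which is another measure.

How high is that barrier? The calculation gives a barrier above the complex of the two partners, in electronic energy at B3LYP-D3(BJ)/def2-SVP in the gas phase that comes to 10.6 kcal/mol, and beside it stands a barrier above the complex of the two partners, in electronic energy at ωB97M-V/def2-TZVP//B3LYP-D3(BJ)/def2-SVP in the gas phase that comes to 10.5 kcal/mol. The path has a single stage.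

Stay with the same two pairs of atoms, C3-C6 and C2-C7, and move on along the path: once 75% of the stretch of the path in which the bonds change lies behind, the electronic energy at B3LYP-D3(BJ)/def2-SVP in the gas phase has come to 36.5 kcal/mol below the complex of the two partners; C2-C7 measures 1.81 Å (bond order 0.85), C3-C6 measures 1.98 Å (0.82). The path goes on beyond the point at 75% of that stretch: the energy there is still 51.3 kcal/mol above the minimum at the product end of the path. The step comes with a -87.8 kcal/mol reaction energy between the minima at the two ends of the path, in electronic energy at B3LYP-D3(BJ)/def2-SVP in the gas phase.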